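`Cl[C:11](=[CH:6]/[CH:2]=[CH2:7])/[CH:10]=[CH:4]\[CH3:5]`

The triene `C=C/C=C(Cl)\C=C/C` ends in a methyl group at C5, bonded to C4, and carries a chlorine atom on C11. The seven chain carbons run C5, C4, C10, C11, C6, C2, C7, with C11 in the middle and a terminal methylene carbon at C7. One methyl hydrogen, H5, is the atom that moves. It can go to C6, the neighbour of the chlorine-bearing C11, or to C7, the far end of the chain.

The first path is the one-five hydrogen shift to E-alkene, `C=C/[CH:6]=[C:11](Cl)\[CH:10]=[CH:4]/[CH3:5]>>C=C[CH2:6]/[C:11](Cl)=[CH:10]\[CH:4]=[CH2:5]`. H5-C5 breaks and H5-C6 forms, C5-C4 and C10-C11 rise to double bonds, and C4-C10 and C11-C6 drop to single bonds. Its product, `[CH2:5]=[CH:4]/[CH:10]=[C:11](/Cl)[CH2:6]C=C`, has C6 as a methylene carbon between a diene unit and a vinyl group. The second path is the one-seven hydrogen shift to EZ-alkenes, `Cl[C:11](=[CH:6]/[CH:2]=[CH2:7])/[CH:10]=[CH:4]\[CH3:5]>>Cl[C:11](/[CH:6]=[CH:2]\[CH3:7])=[CH:10]/[CH:4]=[CH2:5]`. H5-C5 breaks here as well and H5-C7 forms, C5-C4, C10-C11 and C6-C2 rise to double bonds, and C4-C10, C11-C6 and C2-C7 drop to single bonds. Its product, `C=C/C=C(Cl)\C=C/C`, again has three double bonds in a row, with the methyl group now at C7.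

From the structures the forecaster reasoned that the reactant chain was already folded for the one-seven shift. It expected H5 to lie close to C7 with little reorganization. The helical transition state of that shift should reach its overlap with ease. The forecaster argued that the one-five shift would need its atoms in a tight planar ring. In the forecaster's view the one-five product would lose conjugation, and that loss would push its transition state upward. The one-seven product would remain a conjugated triene, and its transition state should sit low. The forecaster expected that the one-seven path would have the lower barrier, and it guessed a size for the gap.

Barriers are counted from the reactant at its lowest located minimum; unless something else is named they are given in electronic energy, in the gas phase, at ωB97M-V/def2-TZVP//B3LYP-D3(BJ)/def2-SVP. On the two barriers, the blind forecast that the one-seven hydrogen shift to EZ-alkenes path would have the lower barrier holds: the barrier in electronic energy above the reactant at its lowest located minimum at ωB97M-V/def2-TZVP//B3LYP-D3(BJ)/def2-SVP in the gas phase on the one-five hydrogen shift to E-alkene path, 41.9 kcal/mol, is higher than that on the one-seven hydrogen shift to EZ-alkenes path, 28.0 kcal/mol. The blind forecast of 13.0 kcal/mol for the gap by which the one-seven hydrogen shift to EZ-alkenes path would lie below the other, both barriers taken in electronic energy above the reactant at its lowest located minimum at ωB97M-V/def2-TZVP//B3LYP-D3(BJ)/def2-SVP in the gas phase, came out 0.9 kcal/mol too small, which counts as a hit.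

At the two saddle points the next question is how far the hydrogen has travelled. For this progress, the bond orders are of Wiberg's kind, in the IAO basis, at B3LYP-D3(BJ)/def2-SVP. On the first path, H5-C6 stands at 47% of its change in bond order at the transition state of the one-five hydrogen shift to E-alkene path. For the receiving carbon of the second path, H5-C7 stands at 48% of its change in bond order at the transition state of the one-seven hydrogen shift to EZ-alkenes path. H5-C5 and H5-C7 are about equally far along at the transition state of the one-seven hydrogen shift to EZ-alkenes path. The transition state is central in both paths. Set side by side, the two paths are about the same in the mean share of their change in bond order that the two forming and breaking bonds have made, the share of its change in bond order that H5-C5 has made and the synchronicity, all at the transition state.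

At the fork, the one-seven hydrogen shift to EZ-alkenes path is favoured over the one-five hydrogen shift to E-alkene path, of the paths computed. The barrier in electronic energy above the reactant at its lowest located minimum at ωB97M-V/def2-TZVP//B3LYP-D3(BJ)/def2-SVP in the gas phase of the one-seven hydrogen shift to EZ-alkenes path lies 13.9 kcal/mol below that of the one-five hydrogen shift to E-alkene path. For the products, the reaction energy in electronic energy between the separate, relaxed molecules of the two sides at ωB97M-V/def2-TZVP//B3LYP-D3(BJ)/def2-SVP in the gas phase on the one-five hydrogen shift to E-alkene path, 3.4 kcal/mol, is higher than that on the one-seven hydrogen shift to EZ-alkenes path, 0.0 kcal/mol. The geometries' own level gives a second pair of barriers: the barrier in electronic energy above the reactant at its lowest located minimum at B3LYP-D3(BJ)/def2-SVP in the gas phase on the one-seven hydrogen shift to EZ-alkenes path, 20.4 kcal/mol, is lower than that on the one-five hydrogen shift to E-alkene path, 38.5 kcal/mol.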